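The bonds to make and break read straight off `C[c:9]1[cH:1][cH:4]oc(=O)[cH:3]1.CC(=O)[C:2]#[CH:5]>>CC(=O)[C:2]1=[CH:5][C@@H:4]2OC(=O)[C@H:3]1[C:9](C)=[CH:1]2`. C3-C2 and C4-C5 are the two bonds that form, and they tie the two alkyne carbons to two ring carbons of the pyrone. C2 carries the acetyl group, and C9 carries the methyl group. C3-C9 drops to a single bond, C1-C4 drops to a single bond, and C9-C1 rises to a double bond. C2-C5, drawn triple on the left, ends as a double bond. C3 and C4 stay linked through the ring oxygen and the carbonyl carbon, and that link becomes a bridge in the bicyclic product.

The step drawn here, read from left to right, is a Diels-Alder reaction of a 2-pyrone with an alkyne.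

Anyone planning this step asks how high the barrier is. But which barrier? One saddle point can be quoted as several numbers, all of them correct. What does each kind of energy give, and how far apart do the numbers sit?

Start with the bare energy of the structures. To be clear on terms, what follows is electronic energy at ωB97M-V/def2-TZVP on geometries from B3LYP-D3(BJ)/def2-SVP in the gas phase wherever nothing else is named, with each barrier counted from the separated molecules. The saddle point then carries a barrier in electronic energy above the separated molecules at ωB97M-V/def2-TZVP//B3LYP-D3(BJ)/def2-SVP in the gas phase that comes to 19.3 kcal/mol.

Zero-point energy is the next thing to put in. With it, the step has a barrier in electronic energy with zero-point energy above the separated molecules at ωB97M-V/def2-TZVP//B3LYP-D3(BJ)/def2-SVP in the gas phase that comes to 20.3 kcal/mol. A parallel calculation says that going from electronic energy to electronic energy with zero-point energy at B3LYP-D3(BJ)/def2-SVP in the gas phase moves the barrier, counted from the separated molecules, by 1.0 kcal/mol, which counts as about the same.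

The enthalpy of activation is the heat content of the saddle point minus that of the separated molecules, with zero-point energy, thermal energy and the pressure-volume term all included. On that scale the step has a barrier in enthalpy above the separated molecules at ωB97M-V/def2-TZVP//B3LYP-D3(BJ)/def2-SVP in the gas phase that comes to 19.8 kcal/mol. The parallel calculation adds that going from electronic energy to enthalpy at B3LYP-D3(BJ)/def2-SVP in the gas phase moves the barrier, counted from the separated molecules, by 0.5 kcal/mol, which counts as about the same.

Free energy comes next, and the harmonic treatment gives a barrier in free energy (harmonic, 1 atm) above the separated molecules at ωB97M-V/def2-TZVP//B3LYP-D3(BJ)/def2-SVP in the gas phase that comes to 33.4 kcal/mol. Beside that number stands a second statement: going from electronic energy to free energy (harmonic, 1 atm) at B3LYP-D3(BJ)/def2-SVP in the gas phase raises the barrier, counted from the separated molecules, by 14.1 kcal/mol.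

What about the low modes? Treated after Grimme, they give a barrier in free energy (low modes after Grimme, 1 atm) above the separated molecules at ωB97M-V/def2-TZVP//B3LYP-D3(BJ)/def2-SVP in the gas phase that comes to 34.0 kcal/mol.

The standard state remains to be settled. Taken at the other standard state, the harmonic treatment yields a barrier in free energy (harmonic, 1 M) above the separated molecules at ωB97M-V/def2-TZVP//B3LYP-D3(BJ)/def2-SVP in the gas phase that comes to 31.5 kcal/mol. The Grimme treatment at that standard state yields a barrier in free energy (low modes after Grimme, 1 M) above the separated molecules at ωB97M-V/def2-TZVP//B3LYP-D3(BJ)/def2-SVP in the gas phase that comes to 32.1 kcal/mol. For this last kind of energy, going from electronic energy to free energy (low modes after Grimme, 1 M) at B3LYP-D3(BJ)/def2-SVP in the gas phase raises the barrier, counted from the separated molecules, by 12.8 kcal/mol.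

Where does the step lead once the saddle point is crossed?

The path ends with a reaction energy of -35.5 kcal/mol in electronic energy between the minima at the two ends of the path at ωB97M-V/def2-TZVP//B3LYP-D3(BJ)/def2-SVP in the gas phase.

The path also shows a reaction energy of -32.1 kcal/mol in electronic energy between the minima at the two ends of the path at B3LYP-D3(BJ)/def2-SVP in the gas phase.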